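`[H]/N=[CH:1]\[C:7](N)=[C:6](\O)[O:2]C`

What changes in this step, and what margin do I keep when I carry its barrier over to a further step of the same class?

The ring of four reacting atoms at the saddle point, C1, C7, C6 and O2, is the place to start, and the reaction as drawn is `[H]/N=[CH:1]\[C:7](N)=[C:6](\O)[O:2]C>>[H]/N=[CH:1]\[O:2]C.N[C:7]#[C:6]O`. The class of this step gathers steps that start from one molecule, drawn from a public data set and recomputed at one level, in each of which, as here, a carbon-oxygen bond forms, a carbon-carbon bond breaks, a carbon-oxygen bond breaks and a carbon-carbon double bond becomes a triple bond. Membership goes by the changing bonds and by which of them share an atom, not by what else the molecule bears; the largest member has 10 non-hydrogen atoms.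

Let us read the reactant patiently, from the imine end of its open chain. C1 is an imine carbon: it bears one hydrogen, stands in a double bond to a nitrogen that carries one hydrogen of its own, and is joined by a single bond to C7. C7 bears an amino group and stands in a double bond to C6. C6 bears a hydroxyl group and O2, and O2 bears a methyl group. The reactant has no bond between C1 and O2.

In this step one molecule becomes two. C1-O2 forms, C7-C1 breaks and C6-O2 breaks, and C6-C7 rises to a triple bond. In `[H]/N=[CH:1]\[O:2]C`, the new bond gives C1 a methoxy group where it held C7. In `N[C:7]#[C:6]O`, the new triple bond joins C6, which bears the hydroxyl group, to C7, which bears the amino group.

B3LYP-D3(BJ)/def2-SVP for energies, geometries and harmonic frequencies alike, an ideal gas at 298.15 K and 1 atm; in this class one molecule passes through the saddle point, and barriers count from the minimum at the reactant end of the path. A free energy of activation holds more than the electronic barrier: the changes in zero-point energy and thermal enthalpy, and the entropy change times minus the temperature. For this step the calculation gives 88.8 kcal/mol in electronic energy and 85.8 kcal/mol in free energy: its correction is -3.0 kcal/mol. One molecule keeps its translation and nearly all its rotation: the entropy term alone comes to -0.2 kcal/mol. Over 78 counted steps of the class: a median correction of -3.0 kcal/mol, -4.5 kcal/mol to -2.0 kcal/mol for four in five; this step's correction lies inside that range. With 3.0 kcal/mol taken off, the electronic barrier met the barrier in free energy within 1.5 kcal/mol in at least four of five counted steps; the same serves for a further step of the class. Checked on this step itself: 85.8 kcal/mol from the rule, 85.8 kcal/mol from the calculation, a distance of 0.0 kcal/mol, inside the margin.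

How often such an estimate holds was counted on some computed cases of the class; for further cases it may hold less often.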